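Drawn with labels, the step is `COC(=O)N(C[CH:8]=[CH2:1])c1c(ccc(C(OCC)=O)[c:9]1)NC1CCCCC1>>C1N(C(=O)OC)c2c(ccc(C(=O)OCC)[c:9]2[CH2:1][CH:8]1)NC1CCCCC1`. On the left, C9 is a ring carbon with an open valence and no substituent. One of its ring neighbours carries the ethyl ester group. The other carries a nitrogen, and the ring carbon next to that one bears the cyclohexylamino group. The nitrogen also holds a methoxycarbonyl group and the allyl group, whose methylene is joined to C8, and C8 is double-bonded to the terminal carbon C1.

The step is an attack of an aryl radical on an allyl group that makes a six-membered ring.

Which bonds change? C1-C9 forms, and C1-C8 turns into a single bond. In the product, the open valence sits on C8, which carries one hydrogen and stands between C1 and the methylene on nitrogen.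

How long is the double bond before C9 bonds to it, and how do the two bonds look at the saddle point? The computation shows a C1-C8 distance of 1.32 Å at the start of the path. Against that stands C1-C9 at 2.33 Å at the saddle, with a C1-C8 separation of 1.34 Å at the transition state.

What do the same two bonds look like in the new ring? The closed structure has a C1-C9 distance of 1.52 Å at the end of the path, with a C1-C8 length of 1.49 Å at the product end of the path.

How high is the climb, and where does the energy of the product lie? For the energies, counting starts at the path's first minimum, with gas-phase free energy (low modes treated after Grimme, 1 atm and 298 K). The neural network potential OrbMol v2 gave both geometries and energies. The closure has a 4.4 kcal/mol barrier. The step comes out with a reaction energy that comes to -34.4 kcal/mol from one end of the path to the other. The path started from a single initial conformer. The potential aims to copy ωB97M-V in def2-TZVPD.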